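`O=[N+]([O-])c1cccc([C:6]#[N+:5][O-:2])c1.C1[CH:9]=[CH:3]1>>O=[N+]([O-])c1cccc([C:6]2=[N:5][O:2][C@H:3]3C[C@@H:9]23)c1`

`COc1ccc([C:6]#[N+:5][O-:2])cc1.C1[CH:9]=[CH:3]1>>COc1ccc([C:6]2=[N:5][O:2][C@H:3]3C[C@@H:9]23)cc1`

Taken from left to right as drawn, the one reaction is a 1,3-dipolar cycloaddition of a nitrile oxide to an alkene and so is the other.

The single change between the two structures is the group on C6: a 3-nitrophenyl group in the 3-nitrophenyl member, a 4-methoxyphenyl group in the 4-methoxyphenyl member. On the left-hand side of each reaction stand two molecules. One is the aryl nitrile oxide with its chain of C6, N5 and O2: C6 is triply bonded to N5, N5 carries a positive formal charge, and O2, singly bonded to N5, carries a negative one. The other, in both members, is cyclopropene, a three-membered ring of C9, C3 and one methylene carbon, with a C9-C3 double bond. On the right-hand side stands one fused bicyclic molecule. Two bonds form, C6-C9 and O2-C3, and they close a five-membered ring of C6, N5, O2, C3 and C9. C6-N5 drops to a double bond. C9-C3 drops to a single bond, which the five-membered ring shares with the three-membered ring. The formal charges on N5 and O2 are gone. The changed group is bonded directly to C6, an atom whose bonds change, on both sides of the arrow. Its nitro or methoxy group stands further off on the benzene ring: the nitro group in the meta position and the methoxy group in the para position, relative to the ring carbon bonded to C6.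

Two reaction energies within 1.0 kcal/mol of each other are too close to call; otherwise the more negative one is named as the lower; the reaction energies compared come from the single level B3LYP-D3(BJ)/def2-SVP, for the gas phase; the same structures, optimised at B3LYP-D3(BJ)/def2-SVP, are used for both kinds of energy, and the harmonic frequencies come from that level; right-hand side less left-hand side, taken between the separate, relaxed molecules of the two sides: that is either member's reaction energy; each free energy is that of ideal gases at 1 atm and 298.15 K; two molecules end as one in both reactions: translation and rotation are given up for vibration, a loss of entropy that the free energy counts and the electronic energy does not. In electronic energy, -71.3 kcal/mol is computed as the reaction energy of the 3-nitrophenyl member, -69.0 kcal/mol as that of the 4-methoxyphenyl member; the 3-nitrophenyl member's reaction energy is the lower of the two, by 2.3 kcal/mol. Taken in free energy, the reaction energy is -53.0 kcal/mol in the 3-nitrophenyl member's case and -50.8 kcal/mol in the 4-methoxyphenyl member's; the 3-nitrophenyl member's reaction energy is the lower of the two, by 2.2 kcal/mol. The difference, the 4-methoxyphenyl member's reaction energy less the 3-nitrophenyl member's, is what a formal exchange would cost or give: the 4-methoxyphenyl member's reaction forwards together with the 3-nitrophenyl member's backwards. On going from electronic energy to free energy the reaction energy of the 3-nitrophenyl member shifts by +18.3 kcal/mol, the one of the 4-methoxyphenyl member by +18.2 kcal/mol; with its sign, the difference is +2.3 kcal/mol before and +2.2 kcal/mol after the change, 0.1 kcal/mol apart. For this class the count runs over 865 pairs, which draw on 961 reactions: the median sizes are 17.2 kcal/mol for the shift of a reaction energy and 0.5 kcal/mol for the change of a difference; in eight pairs out of ten the change stays at 1.0 kcal/mol or less; for the 624 pairs that can be ranked in electronic energy, the ranking in free energy is the same in 553, reversed in none and too close to call in 71; that count includes this pair. If a further pair from the class is to be judged, take the difference in free energy to be its value in electronic energy: within 1.0 kcal/mol of that value eight times out of ten; the ranking is kept in 553 of 624 ranked pairs; for a single reaction energy the median shift is 17.2 kcal/mol, two times the difference's 0.5 kcal/mol or more; the 1.0 kcal/mol reflects how the differences scatter, not how accurate the harmonic treatment is. The rule, applied to this pair, misses by 0.1 kcal/mol, within the 1.0 kcal/mol allowed; and the 3-nitrophenyl member keeps the lower reaction energy from electronic energy to free energy.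

How often such an estimate holds was counted on some computed cases of the class; for further cases it may hold less often.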